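`[CH:8]#[N+:5][NH-:2].C[Si](C)(C)[C:1](C)=[CH2:9]>>C[Si](C)(C)[C@@:1]1(C)[NH:2][N:5]=[CH:8][CH2:9]1`

`[CH:8]#[N+:5][NH-:2].C[C:1](C)=[CH2:9]>>C[C:1]1(C)[NH:2][N:5]=[CH:8][CH2:9]1`

Read from left to right, both reactions drawn here are of one class: each is a 1,3-dipolar cycloaddition of a nitrile imine to an alkene.

Single change to note: the group on C1. The trimethylsilyl member has a trimethylsilyl group there, the methyl member a methyl group, and nothing else differs in the connectivity of the two drawings. The nitrile imine is common to both, a chain of three atoms: C8 has one hydrogen and a triple bond to N5, N5 carries the formal positive charge, and N2 carries one hydrogen and the formal negative charge. In the alkene, C9 is a terminal methylene, double-bonded to C1, and C1 also bears one methyl group in each member.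

Bonds, the same for both members: two form, C8-C9 and N2-C1, so the ends of the chain close onto the two alkene carbons. C8-N5 drops to a double bond and C9-C1 drops to a single bond. The changed group stands directly on C1, an atom that gains a bond, the one to N2.

Each product is a ring of five atoms, running C1, N2, N5, C8, C9, with a double bond between N5 and C8, a hydrogen still on N2 and a methylene at C9. C1 ends up with four neighbours that are not hydrogen: N2, C9, the methyl group and the changed group. It is a drawn stereocentre in the trimethylsilyl member's product, and it bears two methyl groups in the methyl member's product.

The two barriers have the same kind of zero: the separated molecules; electronic energy and the gas phase apply to every barrier here; a gap is called only where it is larger than 1.0 kcal/mol; both levels use one set of geometries, optimised at B3LYP-D3(BJ)/def2-SVP.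

At M06-2X/def2-TZVP one finds a barrier of 6.9 kcal/mol for the trimethylsilyl member and of 10.8 kcal/mol for the methyl member: the two lie 3.9 kcal/mol apart, and the trimethylsilyl member has the lower barrier.

At ωB97M-V/def2-TZVP, the trimethylsilyl member has a barrier of 5.5 kcal/mol and the methyl member one of 9.6 kcal/mol, a gap of 4.1 kcal/mol with the trimethylsilyl member as the lower.

From M06-2X/def2-TZVP to ωB97M-V/def2-TZVP the trimethylsilyl member's barrier moves by -1.4 kcal/mol and the methyl member's by -1.2 kcal/mol; the gap, the methyl member's barrier less the trimethylsilyl member's, goes from +3.9 kcal/mol to +4.1 kcal/mol: a move of 0.2 kcal/mol.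

Taking the counted pairs of the class together, 115 pairs of 134 reactions, the same change of level moves a barrier by 1.4 kcal/mol in the median and a pair's gap by 0.2 kcal/mol, sizes without sign; eight of ten gaps move by 0.4 kcal/mol or less; counted over the 83 pairs whose gap is called at M06-2X/def2-TZVP: the same order at ωB97M-V/def2-TZVP in 81, the other order in none, too close to call in 2; the count takes in this pair too.

If a further pair of this class is in question, what the gap is at M06-2X/def2-TZVP serves as the estimate at ωB97M-V/def2-TZVP, and eight of ten stay within 0.4 kcal/mol of that; a barrier by itself moves by 1.4 kcal/mol in the median, at least twice as far as a gap (0.2 kcal/mol); the 0.4 kcal/mol comes from the spread of the gaps' moves and says nothing of the error of either level.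

The gap of this pair moves by 0.2 kcal/mol, which lies within the 0.4 kcal/mol that covers eight cases of ten; the order of the two holds, with the trimethylsilyl member the lower at M06-2X/def2-TZVP as at ωB97M-V/def2-TZVP.

How often such an estimate holds was counted on some computed cases of the class; for further cases it may hold less often.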